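Question: for the step `[H]/[N:6]=[CH:8]/N=C.C[CH2:2][CH2:5][NH2:7]>>[NH:7]=[CH2:5].C=N[CH:8]([NH2:6])[CH2:2]C`, how high is the barrier, how long are the breaking bonds at the saddle point, and where on the path does that saddle point lie?

The forecaster could see the drawn structures, the labels on the reacting atoms, the bonds that change, and the method and medium that were to be used. It could see no energy, no optimised geometry and no bond order. To fix the names, partner A is `C[CH2:2][CH2:5][NH2:7]`, which bears C2, C5, N7 and H7, and partner B is `[H]/[N:6]=[CH:8]/N=C`, which bears N6 and C8.

The structures themselves say the following. In partner A the chain runs from H7 over N7 and C5 to C2, and C2 carries one further methyl group. In partner B the nitrogen N6 is doubly bonded to C8, and C8 carries a second imine nitrogen. Two bonds break and two bonds form. C5-C2 breaks and N7-H7 breaks. C2-C8 forms and H7-N6 forms. C5-N7 rises to a double bond, and C8-N6 drops to a single bond. The six reacting atoms H7, N7, C5, C2, C8 and N6 close a ring at the transition state. What leaves is a small imine made of C5 and N7. What remains is an amine in which C8 bears the ethyl group and the amino nitrogen N6.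

The forecaster reasoned that this is a cyclic group transfer in which an alkyl carbon migrates where a hydrogen atom usually would. It thought that the hydrogen part would be the easy part, since a round hydrogen atom could bridge two centres. The carbon part was expected to be the difficult one. The forecaster argued that C2 would have to pass through an arrangement with five neighbours between C5 and C8. It reasoned further that the carbon-carbon bond to be given up should be a strong one, since C2 carries nothing that could stabilise it. Nothing in the structures was expected to pay for this cost. The forecaster concluded that the barrier should stand above that of an ordinary transfer of this ring type, and it guessed a value on that reasoning.

For the position of the saddle point the forecaster assumed a balance of bond types. It reasoned that each side of the equation has one carbon-carbon bond, one bond from nitrogen to hydrogen and one carbon-nitrogen double bond, so the step should cost or release next to nothing. From that the forecaster inferred that the transition state would be central. It pictured the carbon-carbon bond stretched but still in reach. It expected H7 to be shared between the two nitrogen atoms.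

Now the calculation, beginning with geometry. In the optimised structures the carbon-carbon bond starts with C5-C2 at 1.54 Å at the reactant end of the path, and the saddle point has C5-C2 at 2.40 Å at the transition state. For this distance, the forecast of 2.15 Å for C5-C2 is 0.25 Å shorter than the calculated value. The bond from nitrogen to hydrogen starts with N7-H7 at 1.02 Å at the reactant end of the path and then shows N7-H7 at 1.37 Å at the transition state. The forecast of 1.35 Å for N7-H7 is 0.02 Å shorter than the calculated value and counts as a hit. The two new contacts complete the ring with C2-C8 at 2.57 Å and H7-N6 at 1.21 Å.

How far has each bond come? A word on terms: by bond order is meant the Wiberg bond order in the IAO basis, by charge the IAO charge, at B3LYP-D3(BJ)/def2-SVP. On the breaking side, C5-C2 stands at 63% of its change in bond order at the transition state, and N7-H7 stands at 61% of its change in bond order. On the forming side, H7-N6 stands at 58% of its change in bond order, while C2-C8 stands at 24% of its change in bond order. Among the four, H7-N6, C5-C2 and N7-H7 are about equally far along at the transition state, and at the transition state, C2-C8 is less advanced than C5-C2. The computed path adds that the path has a single stage, and on average the four forming and breaking bonds stand at 52% of their change in bond order at the transition state. Regarding the place of the saddle point, the blind forecast that the transition state would be central holds: the saddle point is central.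

The carbon that migrates is worth a look at its charge. C2 goes from a charge of -0.24 e on C2 at the reactant end of the path to a charge of -0.48 e on C2 at the transition state. Between the molecules, partner A has taken up 0.15 e of charge at the transition state.

The energies remain, and their convention comes with them: energies are given in electronic energy at ωB97M-V/def2-TZVP//B3LYP-D3(BJ)/def2-SVP in the gas phase, unless something else is named, and a barrier is counted from the complex of the two partners. The two ends of the path are separated by a reaction energy in electronic energy between the minima at the two ends of the path at ωB97M-V/def2-TZVP//B3LYP-D3(BJ)/def2-SVP in the gas phase that comes to 4.1 kcal/mol. At this level and between these minima, the step lies further uphill than the forecaster's guess that it would cost or release next to nothing. The climb to the saddle point is a barrier in electronic energy above the complex of the two partners at ωB97M-V/def2-TZVP//B3LYP-D3(BJ)/def2-SVP in the gas phase that comes to 86.6 kcal/mol. On the height of that climb, the blind forecast of 55.0 kcal/mol for the barrier in electronic energy above the complex of the two partners at ωB97M-V/def2-TZVP//B3LYP-D3(BJ)/def2-SVP in the gas phase lies 31.6 kcal/mol under the calculated value.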